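How far can the median of a class stand in for one of its members? The question can only be put to a case that is known atom by atom, so the case comes before the statistics.

The reactant is `[H]/N=[C:5](\[C:6](O)=[CH:2]/C)[NH:9]C`, an open chain. C5 carries an imine nitrogen, the methylamino nitrogen N9 and the carbon C6. C6 bears a hydroxyl group and is drawn with a double bond to C2, and C2 carries a methyl group. The product is `[H]/N=[C:5]1\[C-:6](O)[C@H:2](C)[N@H+:9]1C`. In it N9 is bonded to C2, so a ring of four atoms has closed: C5, C6, C2, N9. N9-C2 is the one new bond, and nothing is drawn as broken. C6-C2 drops to a single bond. The drawing places a negative formal charge on C6 and a positive one on N9, which still holds its hydrogen and its methyl group. At the saddle point the reacting atoms form a ring of four atoms.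

What has to be known before a number from other reactions is borrowed for this one? By what those reactions are grouped, and over how many the counting runs.

What makes these reactions one class: N9-C2 forms, and C6-C2 and C5-C6 and N9-C5 change their bond order; one reactant molecule; the RGD1 data set, computed anew at B3LYP-D3(BJ)/def2-SVP. Nothing else is shared by rule. The numbers of the class are counted over 33 of the reactions of this class from the RGD1 data set that we have computed anew, drawn by lot, each with a path of our own that joins its two ends.

The geometry can be asked about ahead of the energy. How long is the forming bond where these reactions pass their saddle points? The count yields a median N9-C2 length of 1.84 Å at the transition states of the class, and toward the upper end of the spread stands a 90th-percentile N9-C2 length of 1.94 Å. What does that say for the present ring closure, if it is kept out of the count? Here the class card's estimate of 1.84 Å for N9-C2 at the transition state, made without this reaction, came out 0.07 Å too short. The optimised saddle point of this reaction itself has N9-C2 at 1.91 Å at the transition state. Where along the path does it lie? According to the calculation, the transition state is central.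

Now the energies, and a sceptic wants the convention settled ahead of them: energies are given in electronic energy at ωB97M-V/def2-TZVP//B3LYP-D3(BJ)/def2-SVP in the gas phase, unless something else is named, and a barrier is counted from the minimum at the reactant end of the path.

What is the anchor? It is a median barrier of the class of 62.9 kcal/mol in electronic energy above the minimum at the reactant end of the path. How wide is the spread above it? The count also has a 90th-percentile barrier of the class of 87.7 kcal/mol. The median is not this reaction's barrier. The next thing to know is how the card does when it is used as a forecast. For this reaction, the class card's estimate of 62.7 kcal/mol for the barrier in electronic energy above the minimum at the reactant end of the path at ωB97M-V/def2-TZVP//B3LYP-D3(BJ)/def2-SVP in the gas phase, made without this reaction, came out 3.6 kcal/mol too low. How does such a forecast do across the reactions counted? The test over them leaves a mean absolute error of 12.5 kcal/mol for the card's own estimate of the barrier in electronic energy (the median of the other members), each member left out in turn. How often does it land close? In that same test, for 9% of the members the left-out estimate lies within two kcal/mol of the calculated barrier.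

What about the energy at the far end of the path? Over the reactions counted there is a median reaction energy of the class of 52.7 kcal/mol in electronic energy. For the present ring closure the computed path ends with a reaction energy of 47.5 kcal/mol in electronic energy between the minima at the two ends of the path at ωB97M-V/def2-TZVP//B3LYP-D3(BJ)/def2-SVP in the gas phase. And the climb that the forecast was aimed at? The calculation on this reaction itself finds a 66.3 kcal/mol barrier in electronic energy above the minimum at the reactant end of the path at ωB97M-V/def2-TZVP//B3LYP-D3(BJ)/def2-SVP in the gas phase.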